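`CC(=O)[C:2](C)=[N+:6]=[N-:5].c1cc([C:8]#[CH:1])ccn1>>CC(=O)[C@:2]1(C)[N:6]=[N:5][C:8](c2ccncc2)=[CH:1]1`

`CC(=O)[C:2](C)=[N+:6]=[N-:5].FC(F)[C:8]#[CH:1]>>CC(=O)[C@:2]1(C)[N:6]=[N:5][C:8](C(F)F)=[CH:1]1`

One class holds both reactions shown: taken from left to right as drawn, either one is a 1,3-dipolar cycloaddition of a diazo compound to an alkyne.

The single change between the two structures is the group on C8: a 4-pyridyl group in the 4-pyridyl member, a difluoromethyl group in the difluoromethyl member. In the 4-pyridyl member that group is a pyridine ring joined through the carbon opposite its ring nitrogen; in the difluoromethyl member it is a single carbon bearing two fluorine atoms and one hydrogen. The left-hand side of each reaction holds two molecules. One is the diazo compound, common to both members: C2 carries a methyl group and an acetyl group and is double-bonded to N6, which is double-bonded to N5, with a formal positive charge on N6 and a formal negative charge on N5. The other is a terminal alkyne, with C1 and C8 joined by a triple bond and a hydrogen on C1. The right-hand side of each reaction holds one molecule, a ring of five atoms running C2, N6, N5, C8, C1. It has two bonds that the left-hand side lacks: C2-C1 forms, and N5-C8 forms. C2-N6 drops to a single bond. C1-C8 is a double bond on the right-hand side, where the left-hand side has a triple bond. The formal charges on N6 and N5 are gone. No pair of atoms bonded on the left-hand side is parted on the right-hand side. The changed group sits directly on C8 on each side, and C8 is itself an atom whose bonds change: on the left-hand side it is the substituted end of the triple bond, on the right-hand side the ring atom bonded to N5 and C1.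

Both reaction energies are defined alike: the difference between the separate, relaxed molecules of the two sides, with the left-hand side subtracted; only the medium changes; the reaction energies stay electronic and at B3LYP-D3(BJ)/def2-SVP; the structures of reactants and products were optimised once, in the gas phase, and both media use them; a difference of 1.0 kcal/mol or less is too close to call; above that, the lower reaction energy is the more negative or less positive one.

The 4-pyridyl member's reaction energy in the gas phase amounts to -47.5 kcal/mol, the difluoromethyl member's to -49.8 kcal/mol: a difference of 2.3 kcal/mol, and the difluoromethyl member lies lower.

For the reaction energy in a conductor-like polarizable continuum model of toluene the calculation returns -47.2 kcal/mol for the 4-pyridyl member and -49.2 kcal/mol for the difluoromethyl member; the difference comes to 2.0 kcal/mol, and the lower value belongs to the difluoromethyl member.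

On paper, the difluoromethyl member's reaction forwards and the 4-pyridyl member's backwards add up to an exchange, whose energy is the difluoromethyl member's reaction energy less the 4-pyridyl member's.

The shifts from the gas phase to the conductor-like model of toluene are +0.3 kcal/mol (the 4-pyridyl member) and +0.6 kcal/mol (the difluoromethyl member); the difference between the two changes by 0.3 kcal/mol, from -2.3 kcal/mol to -2.0 kcal/mol.

Within the class (329 counted pairs from 315 reactions), one reaction energy shifts by 0.5 kcal/mol and a pair's difference by 0.3 kcal/mol (median sizes); in eight pairs out of ten the difference changes by 0.8 kcal/mol at most; a lower member is named in the gas phase in 261 pairs; in the conductor-like model of toluene that member stays lower in 241, gives way in none, and the call is too close in 20; this pair is part of that count.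

Given a further pair from this class, take the difference as it stands in the gas phase and use that value in the conductor-like model of toluene: eight pairs out of ten stay within 0.8 kcal/mol; the ranking is kept in 241 of 261 ranked pairs; single reaction energies are shifted more, but less than twice as much: 0.5 kcal/mol against 0.3 kcal/mol in the median; the counts compare one setting with the other and give no verdict on the continuum model.

Carried over unchanged, this pair's difference would be off by 0.3 kcal/mol, within the 0.8 kcal/mol allowed; in the gas phase as in the conductor-like model of toluene, the lower reaction energy belongs to the difluoromethyl member.

How often such an estimate holds was counted on some computed cases of the class; for further cases it may hold less often.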